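`CC(C)(C)[C:4]([S:8][CH2:2][CH:6]=[CH2:9])=[CH2:3]>>CC(C)(C)[C:4](=[S:8])[CH2:3][CH2:9][CH:6]=[CH2:2]`

`Brc1ccc([C:4]([S:8][CH2:2][CH:6]=[CH2:9])=[CH2:3])cc1>>Brc1ccc([C:4](=[S:8])[CH2:3][CH2:9][CH:6]=[CH2:2])cc1`

Read from left to right, both reactions drawn here are of one class: each is a Claisen-type [3,3]-sigmatropic rearrangement of an allyl vinyl or allyl aryl ether, sulfide or amine.

Both reactions start from the same sulfide frame: S8 carries an allyl chain through C2, with a double bond between C6 and C9, and S8 is also bonded to C4, which is joined by a double bond to the methylene carbon C3. In the tert-butyl member and in the 4-bromophenyl member alike, a new bond C3-C9 forms and S8-C2 breaks. In the same step, C4-S8 rises to a double bond, C3-C4 drops to a single bond, C2-C6 rises to a double bond and C6-C9 drops to a single bond. The two members differ in one group, and it stands on C4. In the tert-butyl member, C4 carries a quaternary carbon bearing three methyl groups; in the 4-bromophenyl member, it carries a benzene ring with bromine para to C4. This group therefore sits next to both bond changes as drawn: C4 is bonded to C3, which gains the new bond, and to S8, which loses its bond to C2. Each product is a thioketone with S8 doubly bonded to C4, and its carbon chain runs from C3 through C9 and C6 to C2, ending in a double bond between C6 and C2.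

Which barrier is the lower is said only for gaps over 1.0 kcal/mol; either member's barrier starts from the reactant at its lowest located minimum; each structure is the one optimised at B3LYP-D3(BJ)/def2-SVP, whatever the level of its energy; the kind of energy and the medium stay the same throughout: electronic energy, in the gas phase.

At B3LYP/def2-SVP the barrier is 21.7 kcal/mol for the tert-butyl member and 19.9 kcal/mol for the 4-bromophenyl member: the 4-bromophenyl member has the lower barrier, by 1.8 kcal/mol.

At B3LYP-D3(BJ)/def2-SVP the calculation gives 18.9 kcal/mol for the tert-butyl member and 19.0 kcal/mol for the 4-bromophenyl member; with 0.1 kcal/mol between the two, the barriers are too close to call.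

The change from B3LYP/def2-SVP to B3LYP-D3(BJ)/def2-SVP moves the tert-butyl member's barrier by -2.8 kcal/mol and the 4-bromophenyl member's by -0.9 kcal/mol; the 4-bromophenyl member's barrier less the tert-butyl member's makes a gap of -1.8 kcal/mol before the change and of +0.1 kcal/mol after, a move of 1.9 kcal/mol.

Taking the counted pairs of the class together, 1,500 pairs of 1,538 reactions, by size, the median move is 3.3 kcal/mol for a barrier and 0.5 kcal/mol for a gap, and eight gaps of ten move by 1.0 kcal/mol or less; of the 877 pairs whose gap is called at B3LYP/def2-SVP, the order at B3LYP-D3(BJ)/def2-SVP is the same in 732, the reverse in none and too close to call in 145; the count takes in this pair too.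

When a further pair of the class is taken up, carry the gap over from B3LYP/def2-SVP to B3LYP-D3(BJ)/def2-SVP unchanged and allow 1.0 kcal/mol, which covers eight cases of ten; the barriers themselves move at least twice as far: 3.3 kcal/mol in the median against 0.5 kcal/mol; these numbers are on the change of level alone, not on how true either level is.

The gap of this pair moves by 1.9 kcal/mol, which lies beyond the 1.0 kcal/mol that covers eight cases of ten; the 4-bromophenyl member has the lower barrier at B3LYP/def2-SVP; at B3LYP-D3(BJ)/def2-SVP the two are too close to call.

How often such an estimate holds was counted on some computed cases of the class; for further cases it may hold less often.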